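`N#CC/[CH:4]=[S+:6]/[O-:1].C[C:9]#[C:7]Br>>C[C:9]1=[C:7](Br)[C@H:4](CC#N)[S:6][O:1]1`

`CC(C)/[CH:4]=[S+:6]/[O-:1].C[C:9]#[C:7]Br>>CC(C)[C@@H:4]1[S:6][O:1][C:9](C)=[C:7]1Br`

The two reactions shown share their class: either one, taken from left to right as drawn, is a 1,3-dipolar cycloaddition of a sulfine (a thiocarbonyl oxide) to an alkyne.

Both reactions use the same alkyne, with bromine on C7 and a methyl group on C9, and in both the other partner is a sulfine, in which C4 is double-bonded to S6 and S6 carries O1, with a formal positive charge on S6 and a formal negative charge on O1. Those two molecules make up the left-hand side of each reaction. The right-hand side is one molecule, a five-membered ring running C4, S6, O1, C9, C7 and back to C4. It has two bonds that the left-hand side lacks: C4-C7 and O1-C9. C4-S6 drops to a single bond, and C7-C9 drops to a double bond. No bond between these atoms is gone altogether. The formal charges on S6 and O1 are gone, and C4 is a stereocentre on the right-hand side. The one group that differs is the substituent on C4: cyanomethyl in the cyanomethyl member, joined through its methylene carbon, and isopropyl in the isopropyl member, joined through its central carbon. In both members it sits directly on C4, an atom whose bonds change: on the left-hand side this is the sulfine carbon, and on the right-hand side the ring carbon that carries the new bond to C7.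

Reaction energies are ranked with their signs, the more negative being the lower, and not ranked at 1.0 kcal/mol or less apart; structures are not part of the comparison: reactants and products are those optimised at B3LYP-D3(BJ)/def2-SVP for both levels; a reaction energy is, for both members, the difference between the separate, relaxed molecules of the two sides, left-hand side subtracted from right-hand side; the reaction energies compared are electronic ones, for the gas phase.

Taken at B3LYP-D3(BJ)/def2-SVP, the reaction energy is -73.7 kcal/mol in the cyanomethyl member's case and -71.9 kcal/mol in the isopropyl member's; the cyanomethyl member's reaction energy is the lower of the two, by 1.8 kcal/mol.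

At B3LYP-D3(BJ)/def2-TZVP the cyanomethyl member shows a reaction energy of -55.7 kcal/mol, the isopropyl member one of -53.1 kcal/mol: a difference of 2.6 kcal/mol, and the cyanomethyl member lies lower.

Run the isopropyl member's reaction forwards and the cyanomethyl member's backwards, on paper: the energy of that exchange is the isopropyl member's reaction energy less the cyanomethyl member's.

From B3LYP-D3(BJ)/def2-SVP to B3LYP-D3(BJ)/def2-TZVP, +18.0 kcal/mol is the shift of the cyanomethyl member's reaction energy and +18.8 kcal/mol that of the isopropyl member's; the difference reads +1.8 kcal/mol at B3LYP-D3(BJ)/def2-SVP and +2.6 kcal/mol at B3LYP-D3(BJ)/def2-TZVP and so changes by 0.8 kcal/mol.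

For 566 pairs from 461 reactions of the class, the median shift of a reaction energy is 18.9 kcal/mol in size, the median change of a difference 0.6 kcal/mol; eight in ten differences change by 1.3 kcal/mol or less; for the 435 pairs that can be ranked at B3LYP-D3(BJ)/def2-SVP, the ranking at B3LYP-D3(BJ)/def2-TZVP is the same in 389, reversed in none and too close to call in 46; this pair was itself counted.

Looking ahead to the next pair of this class, the difference at B3LYP-D3(BJ)/def2-SVP is kept as the estimate at B3LYP-D3(BJ)/def2-TZVP, with 1.3 kcal/mol either way covering eight cases out of ten; the lower member stays the lower in 389 of 435 pairs that can be ranked; the 0.6 kcal/mol of a difference compares with 18.9 kcal/mol for a reaction energy on its own: at least double; the 1.3 kcal/mol reflects how the differences scatter, not how accurate either level is.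

This pair: a change of 0.8 kcal/mol in the difference, within the 1.3 kcal/mol that covers eight pairs in ten; the cyanomethyl member stays the lower member, at B3LYP-D3(BJ)/def2-SVP and at B3LYP-D3(BJ)/def2-TZVP.

How often such an estimate holds was counted on some computed cases of the class; for further cases it may hold less often.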